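Look at what sits on the reacting atoms in `C[C:6](C)=[CH:4][CH2:5][O:8][S@:3](=O)C#N>>C[C:6](C)([CH:4]=[CH2:5])[S@@:3](=O)(C#N)=[O:8]`. As drawn, from left to right, this step is a [2,3] rearrangement of an allyl sulfinate to an allyl sulfone. What do you find at C6? Two methyl groups and a double bond to C4. C4 carries one hydrogen and is joined to C5, a methylene carbon bonded to O8. O8 in turn is singly bonded to S3, and S3 bears a doubly bonded oxygen and a cyano group. And the product? A sulfone: S3 carries the cyano group, two doubly bonded oxygens, one of them O8, and C6, while C6 has its two methyl groups and a vinyl group built from C4 and C5. Which bond is new? C6-S3 forms, joining the carbon with two methyl groups directly to sulfur. Which bond is gone? C5-O8 breaks, and C5 is left with no oxygen on it. What about the bonds between? C4-C5 rises to a double bond, C6-C4 drops to a single bond, and O8-S3 rises to a double bond. At the transition state the reacting atoms form a ring of five atoms. The energies are electronic, in the gas phase; the two levels differ in how the energy is computed, not in the structures: the geometries are those of B3LYP-D3(BJ)/def2-SVP; a reaction energy is the difference between the reactant and the product, each at its lowest located minimum. For this step the calculation gives a reaction energy of -2.3 kcal/mol at M06-2X/def2-TZVP and of -4.6 kcal/mol at ωB97M-V/def2-TZVP, a shift of -2.3 kcal/mol. In this class, with 97 steps counted, the median shift is -2.1 kcal/mol, with eight of ten between -2.4 kcal/mol and -1.8 kcal/mol; this step is among those counted and lies inside that span. With a further step of this class in hand, take 2.1 kcal/mol off the value at M06-2X/def2-TZVP, and the result estimates that step's reaction energy at ωB97M-V/def2-TZVP, allowing 0.3 kcal/mol (how far that span reaches from its median); such a margin covers the move from one level to the other and says nothing of the error left at the second. Applied to this step, the rule turns -2.3 kcal/mol into -4.4 kcal/mol (less 2.1 kcal/mol), against -4.6 kcal/mol at ωB97M-V/def2-TZVP; the two values lie 0.2 kcal/mol apart, inside the margin.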